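The forecaster of this case had the drawn structures of the step, the bonds that change, the level and the medium. What it could not see was any number from the calculation: no energy, no length, no bond order.

The step is drawn as `N#C[C@@:3]12[CH:5]=[CH:9][C@@H:7]([CH2:11][CH2:1]1)[C:4]([N+](=O)[O-])=[C:10]2C(F)(F)F>>N#C[c:3]1[cH:5][cH:9][cH:7][c:4]([N+](=O)[O-])[c:10]1C(F)(F)F.[CH2:11]=[CH2:1]`. The step drawn here, read from left to right, is a retro-Diels-Alder loss of an alkene from a bicyclooctadiene to an arene.

The drawing can be read atom by atom. C3 and C7 are the two bridgeheads of the bicyclic reactant, C3 carrying the cyano group and C7 a hydrogen. Three bridges join them. One is C5-C9, drawn double. Another is C4-C10, also drawn double, with the nitro group on C4 and the trifluoromethyl group on C10. The third is the saturated bridge of C1 and C11. Across the arrow, C3-C1 and C7-C11 break, and C11-C1 rises to a double bond in the departing alkene. The atoms C3, C5, C9, C7, C4 and C10 remain as the ring of the product, with the cyano, trifluoromethyl and nitro groups on C3, C10 and C4.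

From these structures the forecast begins. The forecaster reasoned that the gain of the arene ring and the release of a small molecule would make the step strongly exergonic. It concluded that the transition state should be early, with the two departing bonds only moderately stretched. The forecaster argued that the cyano group on C3 would stabilise developing radical or charge character there, so that C3-C1 should stretch ahead of C7-C11. It guessed a distance for each bond at the transition state, with C3-C1 the longer. For the barrier, the forecaster reasoned from the parent skeleton, which would lose its alkene only on strong heating. It argued that the cyano and trifluoromethyl groups would weaken the bridgehead bonds and stabilise the partly broken arrangement. It concluded that the barrier here should lie somewhat below that of the parent.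

Any energy from here on needs its terms: unless something else is named, an energy here is a free energy (low modes after Grimme, 1 M) at ωB97M-V/def2-TZVP on geometries from B3LYP-D3(BJ)/def2-SVP in the gas phase and a barrier is counted from the minimum at the reactant end of the path. Take the climb to the transition state. The calculation gives a 31.9 kcal/mol barrier at ωB97M-V/def2-TZVP//B3LYP-D3(BJ)/def2-SVP in the gas phase, in free energy (low modes after Grimme, 1 M), above the minimum at the reactant end of the path. The blind forecast of 35.0 kcal/mol for the barrier in free energy (low modes after Grimme, 1 M) above the minimum at the reactant end of the path at ωB97M-V/def2-TZVP//B3LYP-D3(BJ)/def2-SVP in the gas phase lies 3.1 kcal/mol over the calculated value.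

The two ends of the path are related by a -4.5 kcal/mol reaction energy at ωB97M-V/def2-TZVP//B3LYP-D3(BJ)/def2-SVP in the gas phase, in free energy (low modes after Grimme, 1 M), between the minima at the two ends of the path. The path runs in one stage.

What remains is the geometry of the transition state, taken one breaking bond at a time. The optimised structures have C3-C1 measuring 1.59 Å at the reactant end of the path and C3-C1 measuring 2.19 Å at the transition state. The forecast of 2.35 Å for C3-C1 is 0.16 Å longer than the calculated value.

At the other bridgehead, the same path has C7-C11 measuring 1.57 Å at the reactant end of the path and C7-C11 measuring 2.03 Å at the transition state. The forecast of 2.17 Å for C7-C11 is 0.14 Å longer than the calculated value and counts as a hit.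

The next question is how far the bonds have come. By bond order is meant the Wiberg bond order in the IAO basis, by charge the IAO charge, at B3LYP-D3(BJ)/def2-SVP. For the two breaking bonds, the bond order of C7-C11 at the transition state, 0.50, is larger than that of C3-C1, 0.41. Around the ring, the saddle point has a bond order of 1.17 for C3-C5 at the transition state, a bond order of 1.15 for C3-C10 and a bond order of 1.18 for C9-C7. The remaining ring bonds come with a bond order of 1.16 for C7-C4, a bond order of 1.68 for C5-C9 and a bond order of 1.59 for C4-C10. The departing pair of carbons shows a bond order of 1.43 for C11-C1.

Expressed as progress, C3-C1 stands at 55% of its change in bond order, and C7-C11 stands at 47% of its change in bond order. The two breaking bonds have made 51% of their change in bond order on average, with a synchronicity of 0.92 at the transition state. The blind forecast that the transition state would be early does not hold: the transition state is central.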